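Next to the reacting atoms in `C[N+:10](=[CH2:9])[CH-:1]/[CH:2]=[C:7](/c1c(F)c(F)c(F)c(F)c1F)[CH3:6]>>C[N:10]([CH3:9])/[CH:1]=[CH:2]\[C:7](c1c(F)c(F)c(F)c(F)c1F)=[CH2:6]` sit a pentafluorophenyl ring on C7 and a methyl group on N10. The step drawn here, read from left to right, is a [1,6] shift of hydrogen from a methyl group, cis to the dipole on the far carbon of the vinyl group, to the methylene end of a vinyl azomethine ylide, giving an N-methyl-1-aminodiene.

On the left stands `[CH2:9]=[N+:10](C)[CH-:1]/[CH:2]=[C:7](\[CH3:6])c1c(F)c(F)c(F)c(F)c1F`. N10 carries a formal positive charge and a double bond to C9, which holds two hydrogens, and C1 carries a formal negative charge. C1 bears one hydrogen and is joined to C2, which also bears one hydrogen and has a double bond to C7. C7 has three carbon partners: C2, C6 and one ring carbon. C6 is the methyl carbon, with three hydrogens, one of them H6. The ring has six carbons and five fluorines, with a fluorine on every ring carbon apart from the one joined to C7. Counted along the chain, C6, C7, C2, C1, N10 and C9 make six atoms, with C6 and C9 at its two ends.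

On the right stands `[CH2:6]=[C:7](/[CH:2]=[CH:1]\[N:10](C)[CH3:9])c1c(F)c(F)c(F)c(F)c1F`, a neutral molecule with no formal charges. New on this side is the H6-C9 bond, and gone is the H6-C6 bond: H6 passes from C6 to C9. C9 is now a methyl carbon with three hydrogens, and N10 holds two methyl groups and C1. C6-C7 rises to a double bond, which makes C6 a methylene end with two hydrogens. C2-C1 rises to a double bond. C7-C2 drops to a single bond. N10-C9 drops to a single bond.

A reaction energy is the difference between the reactant and the product, each at its lowest located minimum; one set of geometries, optimised at B3LYP-D3(BJ)/def2-SVP, serves both levels; the comparison is of electronic energies in the gas phase. At M06-2X/def2-TZVP this step's reaction energy is -19.3 kcal/mol; at ωB97M-V/def2-TZVP it is -23.0 kcal/mol; that is a shift of -3.7 kcal/mol. Within the class, over 127 counted steps, the median shift is -1.7 kcal/mol, with eight of ten between -2.6 kcal/mol and -1.0 kcal/mol; this step, one of those counted, lies under that span. As to a further step of the class, take 1.7 kcal/mol off its reaction energy at M06-2X/def2-TZVP to estimate the one at ωB97M-V/def2-TZVP, allowing 0.9 kcal/mol, as far as that span reaches from the median; it is the shift's spread that the margin measures: how near either level comes to the true value is another matter; 0.9 kcal/mol of margin on a median of 1.7 kcal/mol is more than half: what carries to a further step is the direction of the shift more than its size. For this step the rule yields -19.3 kcal/mol less 1.7 kcal/mol, that is -21.0 kcal/mol; the value computed at ωB97M-V/def2-TZVP is -23.0 kcal/mol, a gap of 2.0 kcal/mol, outside the margin; the rule aside, 3.7 kcal/mol separates the value at M06-2X/def2-TZVP from the value at ωB97M-V/def2-TZVP.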